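`[CoH:4]<-1(<-[C-]#[O+])(<-[CH2:6]=[CH:1]1CCCOc1c(C2=CC[C@@H](N(C)C2)C)nsn1)(<-[P:5](C)(C)c1ccccc1)<-[C-:2]#[O+]`

The organic partner is a terminal alkene, C1-C6, held side-on by cobalt Co4; C1 carries an alkyl chain that ends in an ether to a thiadiazole ring, and this ring bears a tetrahydropyridine ring with methyl groups on nitrogen and on the neighbouring ring carbon. The alkene and the hydride H4 share the metal in this cobalt hydride alkene complex: `[CoH:4]<-1(<-[C-]#[O+])(<-[CH2:6]=[CH:1]1CCCOc1c(C2=CC[C@@H](N(C)C2)C)nsn1)(<-[P:5](C)(C)c1ccccc1)<-[C-:2]#[O+]>>[Co:4](<-[C-:2]#[O+])([CH2:6][CH2:1]CCCOc1nsnc1C1=CC[C@@H](N(C)C1)C)(<-[P:5](c1ccccc1)(C)C)<-[C-]#[O+]`. The step is a hydride shift from cobalt to the inner carbon of a bound alkene. An arrow in the drawing marks a ligand atom that lends electrons to the metal, and arrows from neighbouring carbons stand for one side-on hold. The ligands of Co4 at the start include dimethylphenylphosphine and two carbon monoxide ligands. The source of both energies and geometries is OrbMol v2 (a neural network potential); OrbMol v2 was fitted to ωB97M-V/def2-TZVPD, and a small network taught at that level on similar steps corrected geometries and energies alike. The complex was computed as a singlet throughout. At the start the alkene is already lined up with the bond from Co4 to H4. At the start P5 stands opposite H4 on Co4, and at the end it stands beside H4.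

The forecaster had the drawing, the kind of step, the method and a note on the starting form, and no number. The forecaster read the metal as a saturated, electron-rich centre, with the carbon monoxide ligands drawing density back and the phosphine donating strongly. It reasoned that the phosphine opposite H4 weakened the bond from cobalt to hydrogen a little and left the hydride mobile, and that the aligned alkene needed little reorganisation. It judged delivery to the substituted carbon C1 a little harder than delivery to a terminal carbon, and it treated the remote heterocycle as a spectator apart from minor dispersion contacts. The forecaster expected a modest barrier, as first-row hydride migrations of this late kind tend to be easy and a strong hydrogen bridge between Co4 and C1 stabilised the saddle point. It reasoned that the product, formally unsaturated, recovered much of the loss through an agostic contact from the chain. It judged the step slightly downhill, with new bonds from carbon to hydrogen and from cobalt to carbon replacing the metal-hydrogen bond and the alkene hold. The forecaster therefore placed the saddle point early to central, with the metal keeping its grip on the bridging hydrogen and C1-H4 still long.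

C1-H4 forms while Co4-H4 and Co4-C1 turn into an agostic contact. At the end, C6 is bonded to Co4 as an alkyl carbon, and C1 carries the former H4 together with the chain. At the end H4 and C1 are held by Co4 in an agostic contact, which the drawing does not show. The zero is the starting form, in gas-phase electronic energy. The path passes through a saddle point 3.8 kcal/mol above the start. The path was followed from one starting conformer. For the barrier the guess stood at 8.0 kcal/mol, 4.2 kcal/mol too high. The profile also contains a barrier that comes to 6.8 kcal/mol for the way back. The second minimum sits 3.0 kcal/mol below the first. The forecast of -2.0 kcal/mol for end minus start was 1.0 kcal/mol too high. The geometry of the migrating hydrogen comes next. At the saddle point C1-H4 is 1.63 Å, at the end 1.16 Å. The guess for C1-H4 at the saddle point, 1.72 Å, proved 0.09 Å too long. Co4-H4 is 1.47 Å at the start, 1.49 Å in the transition state and 1.82 Å at the end. On Co4-H4 at the saddle point the forecaster gave 1.54 Å, which is 0.05 Å too long. Co4-C1 runs from 2.23 Å through 2.14 Å at the saddle point to 2.26 Å. The angle Co4-H4-C1 measures 87° at the transition state. The former alkene carbons complete the picture. At the transition state Co4-C6 is 2.07 Å, at the end 1.96 Å. C1-C6 is 1.36 Å at the start, 1.40 Å in the transition state and 1.51 Å at the end. Zero-point energy is left out of the electronic energies, while a hydrogen moves in this step. The other steps of the cycle were not calculated. Forms with the ligands rearranged were not computed. No other reactive group of the molecule was examined. The calculation did not choose which carbon ends on cobalt; the drawing set it.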